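Student: Which number is "the barrier" of this step, `[N:3]1(Cc2ccccc2)CCC[C@@H]1CNC(=O)c1c(OC)c(OC)ccc1.C[CH2:4][Br:9]>>COc1cccc(C(=O)NC[C@H]2CCC[N@@+:3]2(Cc2ccccc2)[CH2:4]C)c1OC.[Br-:9]`?

Tutor: Begin with the bonds: N3-C4 forms and C4-Br9 breaks. In the substrate N3 carries a benzyl group and two ring carbons. In the product it carries the ethyl group as a fourth substituent and a formal positive charge, and Br9 stands alone as bromide. As drawn, the step is a halide displacement at carbon by a tertiary amine.

Between these two sides lies one saddle point, and several correct numbers can be quoted for it. Which kind of energy does a number belong to? From which zero is it counted? How far apart do the answers lie?

Take the plainest case for now: values are gas-phase electronic energy, measured from the separate molecules, except where stated. Both geometries and energies were computed with OrbMol v2, which is a neural network potential. For this step the calculation finds a barrier of 22.4 kcal/mol, in electronic energy, above the separated molecules. The path was traced from a single initial conformer.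

Now let free energy replace electronic energy. The low modes are treated after Grimme: each vibration's entropy lies between that of a harmonic oscillator and that of a free rotor, and the softer the vibration, the closer it comes to the rotor, while zero-point energy and enthalpy stay harmonic. With this treatment, the barrier measured from the isolated molecules grows by 14.7 kcal/mol when free energy (298 K, 1 atm, Grimme's treatment of low modes) takes the place of electronic energy. The saddle point then carries a barrier of 37.1 kcal/mol, in free energy, above the separated molecules.

Next comes the zero of the count. The substrate and the bromoethane can be taken apart, or they can be taken as one pair. For that pair the calculation reports a barrier of 31.6 kcal/mol, in electronic energy, above the partners' complex. The electronic barrier is 9.2 kcal/mol higher from the partners' complex than from the separate molecules. The free-energy counterpart is a barrier of 32.7 kcal/mol, in free energy, above the complex of both partners. The potential aims to copy ωB97M-V with def2-TZVPD.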